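`C/[CH:7]=[CH:1]/[CH2:9][S@@:3](C)=[O:6]`

The ring of atoms in which the bonds change has five members at the saddle point, C7, C1, C9, S3 and O6, and all five stand labelled in the reaction as drawn: `C/[CH:7]=[CH:1]/[CH2:9][S@@:3](C)=[O:6]>>C[C@@H:7]([CH:1]=[CH2:9])[O:6][S:3]C`. The step drawn here, read from left to right, is a [2,3]-sigmatropic rearrangement of an allylic sulfoxide or selenoxide (the Mislow-Evans type). The reactant, `C/[CH:7]=[CH:1]/[CH2:9][S@@:3](C)=[O:6]`, is an open-chain sulfoxide. Its sulfur, S3, carries three groups: a methyl group, the oxygen O6 by a double bond, and the methylene carbon C9 by a single bond. S3 is a stereocentre as drawn. C9 is joined to C1, and C1 is joined by a double bond to C7, which bears a methyl group. Each of these two alkene carbons carries one hydrogen, and the methyl group on C7 and the methylene carbon C9 are drawn trans across the double bond. O6 has S3 as its sole neighbour, and C7 has no bond to oxygen. No formal charge is drawn on either structure.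

Five bonds change, and the two methyl groups stand outside them. C7-O6 forms, joining the oxygen to the alkene carbon that bears the methyl group. C9-S3 breaks, parting the sulfur from the methylene end of the carbon chain. C1-C9 rises to a double bond. C7-C1 drops to a single bond. S3-O6 drops to a single bond as well.

The product, `[CH2:9]=[CH:1][C@H:7](C)[O:6][S:3]C`, is a sulfenate ester. New in it are the bond C7-O6 and a terminal vinyl group, with C9 as its methylene end. C7 now bears a methyl group, a hydrogen, C1 and O6, and is the stereocentre as drawn. S3 now bears its methyl group and O6, each by a single bond.

B3LYP-D3(BJ)/def2-SVP, gas phase, for energies, geometries and harmonic frequencies alike; in this class one molecule passes through the saddle point, and both barriers count from the reactant at its lowest located minimum. Added here is the change in zero-point energy, the energy that a molecule's vibrations keep even at absolute zero. 11.5 kcal/mol in electronic energy, 10.7 kcal/mol with zero-point energy: a correction of -0.8 kcal/mol. 114 reactions of the class are counted: their median correction is -0.7 kcal/mol, and four of five run from -1.0 kcal/mol to -0.5 kcal/mol. For a further reaction of the class: its electronic barrier less 0.7 kcal/mol, margin 0.3 kcal/mol: enough in at least four of five counted reactions. Here: 11.5 kcal/mol less 0.7 kcal/mol leaves 10.8 kcal/mol, against 10.7 kcal/mol computed: 0.1 kcal/mol apart, inside the margin. On the same geometries the more reliable ωB97M-V/def2-TZVP gives this step an electronic barrier of 23.8 kcal/mol.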